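Where on the path does the saddle point of this step stand? The reaction as drawn is `N#C[C:6]#[N+:3][O-:2].FC(F)(F)Oc1ccc([C:4]#[N:5])cc1>>N#C[c:6]1[n:3][o:2][c:4](-c2ccc(OC(F)(F)F)cc2)[n:5]1`. The step drawn here, read from left to right, is a 1,3-dipolar cycloaddition of a nitrile oxide to a cyano group. In the labels of the drawing, partner A is `N#C[C:6]#[N+:3][O-:2]`, which bears O2, N3 and C6, and partner B is `[N:5]#[C:4]c1ccc(OC(F)(F)F)cc1`, which bears C4 and N5.

In partner A, C6 bears a cyano group and is triply bonded to N3, which carries the formal positive charge and is joined to O2, which carries the formal negative charge. In partner B, C4 is triply bonded to N5 and attached to a benzene ring that carries the trifluoromethoxy group in the para position. Two bonds have to form, C6-N5 and O2-C4, and they close a ring of five atoms: C6, N3, O2, C4 and N5. The drawing has no bond that breaks.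

How far has each new bond come at the transition state, and what do the bonds already present look like there? The optimised structure shows C6-N5 at 1.97 Å and O2-C4 at 2.41 Å at the transition state. Set beside these stand C6-N5 measuring 1.37 Å at the product end of the path and O2-C4 measuring 1.35 Å. By bond order is meant the Wiberg bond order in the IAO basis, by charge the IAO charge, at B3LYP-D3(BJ)/def2-SVP. The saddle point carries a bond order of 0.35 for C6-N5 at the transition state and a bond order of 0.17 for O2-C4. The bonds already present carry a bond order of 1.43 for N3-O2 and a bond order of 2.56 for N5-C4. In terms of progress, C6-N5 has made 28% of its change in bond order, and O2-C4 has made 15% of its change in bond order. Along the path O2-C4 lags behind C6-N5. Along the path the bonds change in one stage, and the saddle point is early.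

Which pair of frontier orbitals lies closer in energy? The gap from the HOMO of partner B to the LUMO of partner A at B3LYP-D3(BJ)/def2-SVP, 5.1 eV, is smaller than the gap from the HOMO of partner A to the LUMO of partner B at B3LYP-D3(BJ)/def2-SVP, 6.6 eV.

What does it cost to bend each partner into shape? Unless the sentence names something else, read every energy as electronic energy at B3LYP-D3(BJ)/def2-TZVP on geometries from B3LYP-D3(BJ)/def2-SVP in the gas phase and every barrier as measured from the separated molecules. For the two partners, the electronic distortion energy of partner A at B3LYP-D3(BJ)/def2-SVP in the gas phase, 22.4 kcal/mol, is larger than that of partner B, 3.1 kcal/mol. The calculation also finds an electronic interaction energy of -13.2 kcal/mol between the two distorted partners at the transition state at B3LYP-D3(BJ)/def2-SVP in the gas phase.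

How high is the climb, and where does the step end? The calculation gives a barrier that comes to 14.5 kcal/mol above the separated molecules, in electronic energy at B3LYP-D3(BJ)/def2-TZVP//B3LYP-D3(BJ)/def2-SVP in the gas phase. The step closes with a reaction energy of -48.1 kcal/mol between the separate, relaxed molecules of the two sides, in electronic energy at B3LYP-D3(BJ)/def2-TZVP//B3LYP-D3(BJ)/def2-SVP in the gas phase. With the geometries unchanged, a better level, ωB97M-V/def2-TZVP, gives this step a reaction energy of -60.8 kcal/mol.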